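What happens to the tert-butyl group in `C[C:1](C)(C)[CH:8]1C[CH:9]=[N:5][NH:4]1>>C[C:1](C)(C)[C@@H:9]1C[CH-:8][NH+:4]=[N:5]1`?

Let us begin with the bonds that have to be made and broken. C1, the central carbon of the tert-butyl group, is bonded to C8 in the reactant and to C9 in the product, so C1-C9 forms and C1-C8 breaks.

Now read the rest of the drawing slowly, atom by atom. Both drawn molecules have a five-membered ring made of three carbons and two nitrogens. In the reactant, C8 carries the tert-butyl group and is bonded to N4, which bears a hydrogen, while C9 is doubly bonded to N5. A methylene group links C8 and C9. In the product, C9 carries the tert-butyl group and C9-N5 drops to a single bond. The drawing of the product puts a formal negative charge on C8 and a formal positive charge on N4, and its double bond joins the two nitrogens. So C1 has to leave one ring carbon and arrive at another, and that is the journey we will follow from the reactant end of the path.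

Two conventions are needed for the numbers. Energies are given in electronic energy at B3LYP-D3(BJ)/def2-SVP in the gas phase, unless something else is named, and a barrier is counted from the minimum at the reactant end of the path. For the bonds, by bond order is meant the Wiberg bond order in the IAO basis.

With that in hand, look at C1 and its two partners, C8 and C9. At 24% of the stretch of the path in which the bonds change the electronic energy at B3LYP-D3(BJ)/def2-SVP in the gas phase is 52.7 kcal/mol above the minimum at the reactant end of the path, with C1-C9 at 2.77 Å (bond order 0.06), C1-C8 at 2.20 Å (0.66).

Where on this stretch does the transition state lie? The transition state lies at 56% of the stretch of the path in which the bonds change. How high does it stand? The calculation arrives at a 69.6 kcal/mol barrier in electronic energy above the minimum at the reactant end of the path at B3LYP-D3(BJ)/def2-SVP in the gas phase. Right beside it stands a 77.9 kcal/mol barrier in electronic energy above the minimum at the reactant end of the path at ωB97M-V/def2-TZVP//B3LYP-D3(BJ)/def2-SVP in the gas phase.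

At the saddle point, which of the two bonds on C1 has come further? At the transition state, C1-C9 is less advanced than C1-C8. And how far have the two come between them? The two forming and breaking bonds have made 51% of their change in bond order at the transition state, on average: by that measure (under 40% early, over 60% late) it is central; where it lies on the way, in per cent of the stretch, is another measure.

Do the two bonds on C1 change together or one after the other? Along the path C1-C9 lags behind C1-C8. Where does each reach the middle of its change? C1-C8 reaches half of its change at 41% of the stretch of the path in which the bonds change, and C1-C9 reaches half of its change at 67% of that stretch. Along the path the bonds change in one stage.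

Now look at C1 and C9 once more, on the other side of the transition state. At 100% of the stretch of the path in which the bonds change the electronic energy at B3LYP-D3(BJ)/def2-SVP in the gas phase is 42.5 kcal/mol above the minimum at the reactant end of the path, with C1-C9 at 1.70 Å (bond order 0.88), C1-C8 at 2.91 Å (0.03). The point at 100% of that stretch is not the path's end: its energy stands 19.4 kcal/mol above the minimum at the product end of the path. The calculation finds a reaction energy in electronic energy between the minima at the two ends of the path at B3LYP-D3(BJ)/def2-SVP in the gas phase that comes to 23.1 kcal/mol.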